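A ring of six reacting atoms at the saddle point carries every bond change of the reaction `C[CH:6]=[CH2:2].N[CH:3](N)[NH2:8]>>N[C:3](N)=[NH:8].C[CH2:6][CH3:2]`. What changes in this step is this: two carbon-hydrogen bonds form, a carbon-hydrogen bond breaks, a hydrogen-nitrogen bond breaks, a carbon-nitrogen single bond becomes a double bond and a carbon-carbon double bond becomes a single bond; the class of this step holds steps that start from two molecules, taken from a public data set and computed anew, that share one pattern of such changes with it. Membership goes by the changing bonds and by which of them share an atom, not by what else the molecules bear; the largest member has 10 non-hydrogen atoms. The alkene partner is propene. Its double bond joins C6, which bears the methyl group and one hydrogen, to the terminal carbon C2, which bears two hydrogens. The other partner is triaminomethane, in which the central carbon C3 bears three nitrogen substituents and one hydrogen, H3. One of these substituents is the amino group of N8, which bears H8 and a second hydrogen; the other two are amino groups that take no part in the bond changes. The ring at the saddle point runs from C3 through H3 to C6, on to C2, through H8 to N8 and back to C3. On the alkene side, C6-H3 forms at the carbon with the methyl group and C2-H8 forms at the terminal carbon, while C6-C2 drops to a single bond. On the other side, H3-C3 breaks, H8-N8 breaks and C3-N8 rises to a double bond. The products are guanidine, whose C3 bears no hydrogen and whose N8 bears one, and propane, whose C2 is now a methyl carbon and whose C6 is a methylene carbon. One level throughout, B3LYP-D3(BJ)/def2-SVP, gas phase, geometries and harmonic frequencies included; in this class two molecules meet at the saddle point; each barrier is taken from the separated molecules. Zero-point energy is what a molecule's vibrations keep at absolute zero; a barrier takes in its change from starting point to saddle point. For this step the calculation gives 33.4 kcal/mol in electronic energy and 30.2 kcal/mol with zero-point energy: its correction is -3.2 kcal/mol. Among 51 steps of this class the correction runs from -3.7 kcal/mol to -2.8 kcal/mol in four cases of five, with -3.2 kcal/mol as its median; the step told here lies inside that range. Taking 3.2 kcal/mol off the electronic barrier of each of these steps gave the one with zero-point energy to within 0.5 kcal/mol in at least four cases in five: the margin to keep. 33.4 kcal/mol less 3.2 kcal/mol leaves 30.2 kcal/mol; computed: 30.2 kcal/mol; the gap, 0.0 kcal/mol, lies inside the margin. This step's electronic barrier is better taken from ωB97M-V/def2-TZVP, which on the same geometries gives 45.2 kcal/mol.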